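Start with what sits on and next to the reacting atoms in this reaction: `C[N+:7](=[CH2:9])[N-:4]C(=O)C(F)(F)F.FC(F)C[C:6]#[CH:2]>>C[N:7]1[CH2:9][C:6](CC(F)F)=[CH:2][N:4]1C(=O)C(F)(F)F`. The step drawn here, read from left to right, is a 1,3-dipolar cycloaddition of an azomethine imine to an alkyne.

Take the azomethine imine. What does N7 carry? It has a methyl group, a formal positive charge and a double bond to C9, a methylene end with two hydrogens. N7 is also joined to N4, which has the formal negative charge and a trifluoroacetyl group, attached through its carbonyl carbon.

Now look at the alkyne. Its triple bond joins C6 and C2. C2 is the terminal carbon and has one hydrogen. C6 has the side chain, a methylene group leading on to a carbon with two fluorines and one hydrogen.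

Which atoms meet? C9 bonds to C6, and N4 bonds to C2, so two bonds form: C9-C6 and N4-C2. What becomes of the bonds already there? C9-N7 drops to a single bond, and C6-C2, triple in the alkyne, is double as drawn in the product.

What is new in the product? It has a five-membered ring, uncharged as drawn, in which N4 bears C2 beside its trifluoroacetyl group and C6 bears C9 beside its side chain.

Both barriers are electronic energies in the gas phase, counted from the separated molecules, on geometries from B3LYP-D3(BJ)/def2-SVP. This step's barrier reads 13.5 kcal/mol at B3LYP/def2-SVP and 5.3 kcal/mol at B3LYP-D3(BJ)/def2-SVP, a move by -8.2 kcal/mol. In its class the 392 steps computed alike have a median move of -8.6 kcal/mol; eight of ten of those steps lie between -10.1 kcal/mol and -7.3 kcal/mol: this step lies inside that span. Take what B3LYP/def2-SVP gives for the barrier of a next step computed alike, add the class's median, and the result estimates the B3LYP-D3(BJ)/def2-SVP barrier within an allowance of 1.5 kcal/mol: in the class itself that held for eight of ten or more of the steps. With nothing added this step's barriers at B3LYP/def2-SVP and at B3LYP-D3(BJ)/def2-SVP lie 8.2 kcal/mol apart; once the median is added the distance is 0.4 kcal/mol (the sum: 4.9 kcal/mol): within the allowance. The 392 steps counted include this step.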